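`CC(C)S[C:3]([O:7][CH2:1][CH:5]=[CH2:8])=[S:9]`

Three heteroatoms sit on C3 in the reaction as drawn, `CC(C)S[C:3]([O:7][CH2:1][CH:5]=[CH2:8])=[S:9]>>CC(C)S[C:3](=[O:7])[S:9][CH2:8][CH:5]=[CH2:1]`: O7, S9 and the sulfur that bears the isopropyl group. The step drawn here, read from left to right, is a [3,3] rearrangement of an O-allylic thiono compound to the S-allylic thiolo compound, drawn as one step. The reactant `[CH2:8]=[CH:5][CH2:1][O:7][C:3](=[S:9])SC(C)C` has a carbon-sulfur double bond from C3 to S9 and a single bond from C3 to O7. O7 carries an allyl chain through C1, which is joined to C5, and C5 is doubly bonded to the terminal carbon C8. C1 and C8 each bear two hydrogens, and C5 bears one. Toward the product `[CH2:1]=[CH:5][CH2:8][S:9][C:3](=[O:7])SC(C)C`, S9-C8 forms and O7-C1 breaks. C3-O7 rises to a double bond while S9-C3 drops to a single bond. Within the chain, C1-C5 rises to a double bond and C5-C8 drops to a single bond. At the saddle point, O7, C3, S9, C8, C5 and C1 form a ring of six atoms, in the boat form. Each barrier stands above the reactant at its lowest located minimum; the level is B3LYP-D3(BJ)/def2-SVP throughout, and the kind of energy is electronic; no structure was relaxed in a solvent model: each such model acts on the gas-phase geometries as they are. The barrier of this step is 25.9 kcal/mol in the gas phase, 24.1 kcal/mol in a conductor-like polarizable continuum model of acetonitrile, a shift of -1.8 kcal/mol with the change of medium. With 367 steps of this class counted, a median shift of -1.6 kcal/mol is found, and a span of -2.5 kcal/mol to -0.5 kcal/mol for eight of ten; this step belongs to those counted and lies within that span. Where a further step of this class comes in, its barrier in the gas phase less 1.6 kcal/mol stands for the one in the conductor-like model of acetonitrile; the margin on that is 1.1 kcal/mol, the span's greatest distance from the median; that margin is on the change of medium alone; more than half of the median shift is margin here (1.1 kcal/mol of 1.6 kcal/mol): the direction carries to a further step, the size much less so. Carried out on this step, the rule gives 25.9 kcal/mol less 1.6 kcal/mol, that is 24.3 kcal/mol, beside 24.1 kcal/mol computed in the conductor-like model of acetonitrile, a distance of 0.2 kcal/mol, inside the margin; had nothing been taken off, 1.8 kcal/mol would lie between the two.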